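`COC(=O)[C@@:8]12[C@H]([Se]C)C[C@@H:9]([CH:3]=[N:6]1)[N:4]=[N:2]2`

Notes to self on this step. C8 is a bridgehead carbon with no hydrogen: it carries the ester group and is bonded to N6 and N2, and the carbon next to it carries the methylseleno group. C9, the other bridgehead, carries one hydrogen and is bonded to C3, N4 and a ring methylene. C3 and N6 share the imine double bond, and N2 and N4 share the azo double bond.

The reaction as drawn: `COC(=O)[C@@:8]12[C@H]([Se]C)C[C@@H:9]([CH:3]=[N:6]1)[N:4]=[N:2]2>>COC(=O)[C:8]1=[N:6][CH:3]=[CH:9]C[C@H]1[Se]C.[N:4]#[N:2]`. The step drawn here, read from left to right, is a retro-Diels-Alder loss of dinitrogen from the bicyclic adduct of an azine and an alkene.

Read off the drawing: C8-N2 breaks and N4-C9 breaks. C8-N6 rises to a double bond, C3-N6 drops to a single bond, and C9-C3 rises to a double bond. N2 and N4 leave as dinitrogen. The ring in the drawn product is six-membered.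

The forecaster reasoned that the ester group and the lone pair on N6 would stabilise radical or cationic character building at C8, which is partly mistaken: the ester would stabilise only radical character, and the in-plane imine lone pair is probably too poorly aligned to help. It mistakenly expected C9 to have only C3 to spread such character onto, when any spreading through the imine double bond would be onto N6, not the middle atom C3. The forecaster concluded that C8-N2 would lengthen ahead of N4-C9. It pictured one concerted motion with a single transition state and no intermediate. The forecaster judged that both bonds would need to stretch appreciably, and it concluded that the transition state would be central. It expected the ester group at C8 to lower the barrier somewhat.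

Conventions come next, ahead of any numbers. Unless something else is named, an energy here is an electronic energy at B3LYP-D3(BJ)/def2-SVP in the gas phase and a barrier is counted from the minimum at the reactant end of the path. The bond orders are of Wiberg's kind, in the IAO basis and the charges are IAO charges.

Take C8-N2 and N4-C9: 3% of the way along the stretch of the path in which the bonds change, the electronic energy at B3LYP-D3(BJ)/def2-SVP in the gas phase lies 3.3 kcal/mol above the minimum at the reactant end of the path; C8-N2 measures 1.58 Å (bond order 0.85), N4-C9 measures 1.58 Å (0.87).

Where does the transition state lie? 27% of the stretch of the path in which the bonds change lies before the transition state. In the calculation the summit comes to a barrier of 11.8 kcal/mol above the minimum at the reactant end of the path, in electronic energy at ωB97M-V/def2-TZVP//B3LYP-D3(BJ)/def2-SVP in the gas phase. Beside it stands a barrier of 8.8 kcal/mol above the minimum at the reactant end of the path, in electronic energy at B3LYP-D3(BJ)/def2-SVP in the gas phase. The blind forecast of 28.0 kcal/mol for the barrier in electronic energy above the minimum at the reactant end of the path at B3LYP-D3(BJ)/def2-SVP in the gas phase turned out 19.2 kcal/mol too high. The blind forecast that the transition state would be central does not hold: judged by how far the bond changes have come at the transition state, 39% on average (under 40% early, over 60% late), the transition state is early; the per cent of the stretch says where it lies on the way, which is another measure.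

Do C8-N2 and N4-C9 change together or one after the other? C8-N2 reaches half of its change at 35% of the stretch of the path in which the bonds change, and N4-C9 reaches half of its change at 34% of that stretch. At the transition state, N4-C9 and C8-N2 are about equally far along. The sequence: the blind forecast that C8-N2 would change before N4-C9 along the path stays open: the calculation does not settle it. The forecast that the path would run in one stage holds: along the path the bonds change in one stage.

Back to C8-N2 and N4-C9 once more: 97% of the way along the stretch of the path in which the bonds change, the electronic energy at B3LYP-D3(BJ)/def2-SVP in the gas phase lies 19.7 kcal/mol below the minimum at the reactant end of the path; C8-N2 measures 2.41 Å (bond order 0.06), N4-C9 measures 2.57 Å (0.05). The path goes on beyond the point at 97% of that stretch: the energy there is still 21.6 kcal/mol above the minimum at the product end of the path. The calculation gives a -41.3 kcal/mol reaction energy between the minima at the two ends of the path, in electronic energy at B3LYP-D3(BJ)/def2-SVP in the gas phase.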